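`C[S@:5](=[O:8])[CH2:7]/[CH:4]=[CH:6]/c1cccnc1`

Let's start at the board with what is drawn. Sulfur S5 carries a methyl group, the oxygen O8 and the methylene carbon C7. C7 is joined to C4, C4 is double-bonded to C6, and C6 bears a pyridine ring.

Here is the step: `C[S@:5](=[O:8])[CH2:7]/[CH:4]=[CH:6]/c1cccnc1>>C[S:5][O:8][C@H:6](c1cccnc1)[CH:4]=[CH2:7]`

As drawn, from left to right, this step is a [2,3]-sigmatropic rearrangement of an allylic sulfoxide or selenoxide (the Mislow-Evans type).

We can read the changes straight from the two sides. C6-O8 forms and C7-S5 breaks. C4-C7 rises to a double bond, while C6-C4 and S5-O8 each drop to a single bond. At the transition state, the calculation has the reacting atoms in a ring of five atoms.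

So we have one saddle point, and now we want a number for it. How high is the climb? How far does that number move when we change the method on the same geometries? And what does a surrounding solvent do to it?

Before we write anything down, we fix our terms: energies are given in electronic energy at ωB97M-V/def2-TZVP//B3LYP-D3(BJ)/def2-SVP in the gas phase, unless something else is named, and a barrier is counted from the reactant at its lowest located minimum. The calculation gives this saddle point a barrier in electronic energy above the reactant at its lowest located minimum at ωB97M-V/def2-TZVP//B3LYP-D3(BJ)/def2-SVP in the gas phase that comes to 26.0 kcal/mol.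

Now we line up the methods, and the barrier in electronic energy above the reactant at its lowest located minimum in the gas phase, always with the saddle point and the minima on both sides as optimised at B3LYP-D3(BJ)/def2-SVP, comes to 12.4 kcal/mol at B3LYP-D3(BJ)/def2-SVP, 19.7 kcal/mol at B3LYP-D3(BJ)/def2-TZVP, 20.1 kcal/mol at M06-2X/6-31G(d), 16.5 kcal/mol at PBE0-D3(BJ)/def2-SVP and 26.0 kcal/mol at ωB97M-V/def2-TZVP.

Let's take these one at a time, starting from the method of the geometry. We keep the functional and change the basis set. Set against B3LYP-D3(BJ)/def2-SVP, B3LYP-D3(BJ)/def2-TZVP//B3LYP-D3(BJ)/def2-SVP raises the barrier, counted from the reactant at its lowest located minimum, by 7.3 kcal/mol, both in electronic energy in the gas phase.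

Next we change both functional and basis set. Set against B3LYP-D3(BJ)/def2-SVP, M06-2X/6-31G(d)//B3LYP-D3(BJ)/def2-SVP raises the barrier, counted from the reactant at its lowest located minimum, by 7.7 kcal/mol, both in electronic energy in the gas phase.

Then we change the functional alone. Set against B3LYP-D3(BJ)/def2-SVP, PBE0-D3(BJ)/def2-SVP//B3LYP-D3(BJ)/def2-SVP raises the barrier, counted from the reactant at its lowest located minimum, by 4.1 kcal/mol, both in electronic energy in the gas phase.

The medium comes last, and we begin with the polar solvent. Going from the gas phase to a conductor-like polarizable continuum model of acetonitrile at B3LYP-D3(BJ)/def2-SVP, in electronic energy, raises the barrier, counted from the reactant at its lowest located minimum, by 3.8 kcal/mol.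

We keep that solvent and change the continuum model. Going from the gas phase to the SMD (solvation model based on density) continuum model of acetonitrile at B3LYP-D3(BJ)/def2-SVP, in electronic energy, raises the barrier, counted from the reactant at its lowest located minimum, by 3.2 kcal/mol.

Now we change the solvent and go through both models again. Going from the gas phase to a conductor-like polarizable continuum model of toluene at B3LYP-D3(BJ)/def2-SVP, in electronic energy, raises the barrier, counted from the reactant at its lowest located minimum, by 2.0 kcal/mol.

Going from the gas phase to the SMD (solvation model based on density) continuum model of toluene at B3LYP-D3(BJ)/def2-SVP, in electronic energy, raises the barrier, counted from the reactant at its lowest located minimum, by 1.8 kcal/mol.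

Where does the step lead? The path ends with a reaction energy in electronic energy between the minima at the two ends of the path at ωB97M-V/def2-TZVP//B3LYP-D3(BJ)/def2-SVP in the gas phase that comes to 3.1 kcal/mol. The calculation also gives a reaction energy in electronic energy between the minima at the two ends of the path at B3LYP-D3(BJ)/def2-SVP in the gas phase that comes to -5.3 kcal/mol.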